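Which bonds, named by their atom labels, have to be made and broken in `C[C@@H:9]1O[CH2:2]1.O[OH:8]>>C[CH2:9]O[CH2:2][O:8]O`, and what sits at the reacting atoms? A carbon-hydrogen bond forms, a carbon-oxygen bond forms, a carbon-carbon bond breaks and a hydrogen-oxygen bond breaks: this step and the other members of its class, steps that start from two molecules, taken from a public data set and computed anew, share this pattern of bonds. The sorting looks at the changing bonds and at which of them share an atom, at nothing beyond in the molecules; the members hold up to 10 non-hydrogen atoms.

C9-H8 and C2-O8 form; O8-H8 and C9-C2 break. One molecule is an epoxide, a three-membered ring of C9, C2 and one oxygen. C9 carries a methyl group and one hydrogen beside its two ring bonds, and C2 is a methylene carbon. The C9-C2 bond is the carbon-carbon bond of this ring. The other molecule is hydrogen peroxide: O8 is bonded to H8 and to a further oxygen, which bears a hydrogen of its own. The reacting atoms are thus C9 and C2 of the epoxide and O8 and H8 of the peroxide. At the saddle point they form a ring of four atoms, in the order C9, C2, O8, H8. The product is an open chain: C9 now bears the former H8 as well as the methyl group, its own hydrogen and the oxygen, which makes an ethyl group on that oxygen, and C2 now bears O8, the end of a hydroperoxide group.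

One level throughout, B3LYP-D3(BJ)/def2-SVP, gas phase, geometries and harmonic frequencies included; in this class two molecules meet at the saddle point; each barrier is taken from the separated molecules. The energy that vibrations keep at absolute zero, the zero-point energy, differs between starting point and saddle point: that difference is added to the electronic barrier. -3.0 kcal/mol: that is the correction of this step, whose barrier is 62.4 kcal/mol in electronic energy and 59.4 kcal/mol with zero-point energy. 66 steps counted for the class: a median correction of -3.2 kcal/mol, four in five between -4.1 kcal/mol and -1.3 kcal/mol; this step's correction lies inside that range. An estimate for a further step of the class: its electronic barrier with 3.2 kcal/mol taken off, give or take 1.9 kcal/mol; at least four counted steps in five bear that out. On this step the rule predicts 59.2 kcal/mol, the calculation finds 59.4 kcal/mol, 0.2 kcal/mol away, inside the margin. B3LYP-D3(BJ)/def2-SVP puts this step's electronic barrier too low: on the same geometries ωB97M-V/def2-TZVP gives 71.1 kcal/mol.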